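Two bonds have to be made in `CC[CH:4]=[N+:9]=[N-:3].CCOC(=O)[C:1]#[CH:8]>>CCOC(=O)[C:1]1=[CH:8][C@@H:4](CC)[N:9]=[N:3]1`: C4-C8 and N3-C1. As drawn, no bond has to be broken outright. C4-N9 drops to a single bond, and C8-C1, triple in `C#CC(=O)OCC`, stands double in the ring of `CCOC(=O)C1=C[C@@H](CC)N=N1`. The step drawn here, read from left to right, is a 1,3-dipolar cycloaddition of a diazo compound to an alkyne.

What has to be known about the path between these two ends? At the saddle point the reacting atoms form a ring of five atoms. That saddle point and the minima on both sides were optimised at B3LYP-D3(BJ)/def2-SVP, and each other level named here is a single point on those geometries.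

A sceptic now has several questions to ask. How high does the saddle point stand above the two separate molecules? Which level does that number belong to? What happens to it when the basis set is changed, when the functional is changed, or when both are changed at once? Each of these needs its own figure, and the convention comes ahead of them all. The level is B3LYP-D3(BJ)/def2-SVP in the gas phase, the energies are given in electronic energy and a barrier is counted from the separated molecules, unless something else is named.

Take the change of basis set, with the functional kept: going from B3LYP-D3(BJ)/def2-SVP to B3LYP-D3(BJ)/def2-TZVP//B3LYP-D3(BJ)/def2-SVP, in electronic energy in the gas phase, raises the barrier, counted from the separated molecules, by 2.2 kcal/mol. Now let functional and basis set both change: going from B3LYP-D3(BJ)/def2-SVP to M06-2X/6-311+G(d,p)//B3LYP-D3(BJ)/def2-SVP, in electronic energy in the gas phase, raises the barrier, counted from the separated molecules, by 2.8 kcal/mol. With the basis set kept and the functional changed, going from B3LYP-D3(BJ)/def2-SVP to PBE0-D3(BJ)/def2-SVP//B3LYP-D3(BJ)/def2-SVP, in electronic energy in the gas phase, moves the barrier, counted from the separated molecules, by 1.0 kcal/mol: the two values count as about the same.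

Those are differences alone. What are the barriers themselves? One set of structures, the saddle point and the minima on both sides as optimised at B3LYP-D3(BJ)/def2-SVP, gives a barrier in electronic energy above the separated molecules in the gas phase of 3.9 kcal/mol at B3LYP-D3(BJ)/def2-SVP, 6.1 kcal/mol at B3LYP-D3(BJ)/def2-TZVP, 6.7 kcal/mol at M06-2X/6-311+G(d,p) and 2.9 kcal/mol at PBE0-D3(BJ)/def2-SVP.

The far end of the path deserves the same questions. How much energy separates the two reactants from the product at each level? At the geometry's own level, the calculation finds a reaction energy of -60.0 kcal/mol between the separate, relaxed molecules of the two sides, in electronic energy at B3LYP-D3(BJ)/def2-SVP in the gas phase. The change of basis set brings a reaction energy of -54.7 kcal/mol between the separate, relaxed molecules of the two sides, in electronic energy at B3LYP-D3(BJ)/def2-TZVP//B3LYP-D3(BJ)/def2-SVP in the gas phase. The change of both functional and basis set brings a reaction energy of -60.7 kcal/mol between the separate, relaxed molecules of the two sides, in electronic energy at M06-2X/6-311+G(d,p)//B3LYP-D3(BJ)/def2-SVP in the gas phase. The remaining level gives a reaction energy of -69.0 kcal/mol between the separate, relaxed molecules of the two sides, in electronic energy at PBE0-D3(BJ)/def2-SVP//B3LYP-D3(BJ)/def2-SVP in the gas phase.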